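`C[CH2:9]C.N[NH:4][CH:6]=O`

Which of the bonds C9-C6, H9-N4, C9-H9 and N4-C6 have to be made and which broken in `C[CH2:9]C.N[NH:4][CH:6]=O>>C[CH:9](C)[CH:6]=O.N[NH2:4]`? In this step a carbon-carbon bond forms, a hydrogen-nitrogen bond forms, a carbon-hydrogen bond breaks and a carbon-nitrogen bond breaks; the steps of its class, steps that start from two molecules, taken from a public data set and computed anew, all share this pattern of bonds between the same elements. In the steps of one class the same bonds change and the same ones share an atom; the members have at most 10 non-hydrogen atoms.

What are the two molecules? One is propane, and C9 is its middle carbon: it carries two methyl groups, one unnamed hydrogen and H9. The other is formylhydrazine. Its inner nitrogen, N4, carries one hydrogen, the terminal amino group and the formyl carbon C6, and C6 carries one hydrogen and a doubly bonded oxygen.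

Which atoms exchange partners? C9-H9 breaks, which takes H9 off the middle carbon of propane, and N4-C6 breaks, which takes the formyl group off the inner nitrogen. C9-C6 forms between that middle carbon and the formyl carbon, and H9-N4 forms at the nitrogen.

What shape do the reacting atoms take at the saddle point? There C9, H9, N4 and C6 form a ring of four atoms.

What is new in the products? The aldehyde, isobutyraldehyde, has a new carbon-carbon bond: C9 now bears two methyl groups, one hydrogen and the formyl group. Hydrazine has a new nitrogen-hydrogen bond: N4 now bears two hydrogens and the amino group.

Geometries from B3LYP-D3(BJ)/def2-SVP; on them electronic energies in the gas phase, barriers from the separated molecules.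

The barrier of this step: 74.3 kcal/mol at B3LYP-D3(BJ)/def2-SVP; 78.8 kcal/mol at ωB97M-V/def2-TZVP; the move, +4.5 kcal/mol. Of its class 130 steps are computed alike: for them that move has a median of +4.6 kcal/mol, and eight of ten lie between +3.1 kcal/mol and +6.4 kcal/mol: this step lies inside that span. The barrier at ωB97M-V/def2-TZVP of a next step computed alike is estimated by its barrier at B3LYP-D3(BJ)/def2-SVP with the class's median added, give or take 1.8 kcal/mol: the sum lay that near in eight of ten or more of the steps counted. If nothing is added, this step's barrier at B3LYP-D3(BJ)/def2-SVP is 4.5 kcal/mol off the one at ωB97M-V/def2-TZVP; adding the median gives 78.9 kcal/mol and leaves 0.1 kcal/mol: within the allowance. This step belongs to the 130 steps counted.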